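The bonds to make and break are read off `CS[C:6]([O:8][CH2:3][C:7]([Si](C)(C)C)=[CH2:9])=[S:2]>>CS[C:6](=[O:8])[S:2][CH2:9][C:7]([Si](C)(C)C)=[CH2:3]`: S2-C9 is the new bond on the product side, and O8-C3 is gone. The step drawn here, read from left to right, is a [3,3] rearrangement of an O-allylic thiono compound to the S-allylic thiolo compound, drawn as one step. The reactant is a dithiocarbonate. C6 is the carbon of that group, and it carries three partners: a methylthio group, S2 as a thione sulfur on a double bond, and O8 on a single bond. O8 is bonded to C3, a methylene, and C3 is bonded to C7. C7 bears a trimethylsilyl group and has a double bond to C9, a methylene end with two hydrogens. The product is again a dithiocarbonate. C6-O8 rises to a double bond, which makes O8 a carbonyl oxygen, and S2-C6 drops to a single bond, which leaves S2 as a sulfur bridging C6 and C9. C3-C7 rises to a double bond, which makes C3 the methylene end of the new alkene. C7-C9 drops to a single bond, which leaves C9 as the methylene linking S2 to C7. Both levels are run on one set of geometries, from B3LYP-D3(BJ)/def2-SVP; the comparison is of electronic energies in the gas phase; a reaction energy is the difference between the reactant and the product, each at its lowest located minimum. For this step the calculation gives a reaction energy of -12.2 kcal/mol at B3LYP-D3(BJ)/def2-SVP and of -14.4 kcal/mol at B3LYP-D3(BJ)/def2-TZVP: the reaction energy shifts by -2.2 kcal/mol. For this class (367 counted steps), the same change of level shifts the reaction energy by -2.3 kcal/mol in the median, by -2.7 kcal/mol to -1.8 kcal/mol in eight of ten; this step, one of those counted, lies inside that span. On a further step of the class, the class's rule gives that step's reaction energy at B3LYP-D3(BJ)/def2-TZVP as the one at B3LYP-D3(BJ)/def2-SVP less 2.3 kcal/mol, with a margin of 0.5 kcal/mol, that span's farthest reach from its median; what the margin covers is the shift's spread among the counted steps, not the error of either level. Applied to this step, the rule turns -12.2 kcal/mol into -14.5 kcal/mol (less 2.3 kcal/mol); the value computed at B3LYP-D3(BJ)/def2-TZVP is -14.4 kcal/mol, a gap of 0.1 kcal/mol, inside the margin; if the 2.3 kcal/mol is left out, the gap comes to 2.2 kcal/mol.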